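In `CC(=O)[CH2:4][C@H:3](c1ccccc1)[O:9][CH:1]=[O:6]>>CC(=O)/[CH:4]=[CH:3]/c1ccccc1.[O:9]=[CH:1][OH:6]` one bond has to form, H4-O6, and two have to break, H4-C4 and C3-O9. Reading the drawing the way I read any scheme, H4 leaves C4 and ends up on O6, the carbonyl oxygen of the formate group, while O9, the oxygen that holds that group on C3, parts from C3. On the carbon side, C4-C3 rises to a double bond, and that leaves `CC(=O)/[CH:4]=[CH:3]/c1ccccc1`. On the other side, O9-C1 rises to a double bond and C1-O6 drops to a single bond, and that leaves the acid `[O:9]=[CH:1][OH:6]`. As drawn, from left to right, this step is an ester pyrolysis (syn elimination of an acid from a carboxylic or carbonic ester). At the saddle point the reacting atoms form a ring of six atoms, running through H4, C4, C3, O9, C1 and O6.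

How high is the climb to that saddle point? And when somebody hands me one number for it, what kind of energy is that number, and where does its count start?

Throughout, energies are given in electronic energy at ωB97M-V/def2-TZVP//B3LYP-D3(BJ)/def2-SVP in the gas phase, unless something else is named, and a barrier is counted from the reactant at its lowest located minimum. On that footing the step has a barrier of 42.1 kcal/mol in electronic energy above the reactant at its lowest located minimum at ωB97M-V/def2-TZVP//B3LYP-D3(BJ)/def2-SVP in the gas phase. That is the bare number, and I want to walk on from it one kind of energy at a time. Zero-point energy comes in next, and the step then has a barrier of 37.8 kcal/mol in electronic energy with zero-point energy above the reactant at its lowest located minimum at ωB97M-V/def2-TZVP//B3LYP-D3(BJ)/def2-SVP in the gas phase. Going from electronic energy to electronic energy with zero-point energy at B3LYP-D3(BJ)/def2-SVP in the gas phase lowers the barrier, counted from the reactant at its lowest located minimum, by 4.3 kcal/mol. Enthalpy is the next stop, with a barrier of 37.9 kcal/mol in enthalpy above the reactant at its lowest located minimum at ωB97M-V/def2-TZVP//B3LYP-D3(BJ)/def2-SVP in the gas phase. Then comes free energy, with a barrier of 37.6 kcal/mol in free energy (harmonic, 1 atm) above the reactant at its lowest located minimum at ωB97M-V/def2-TZVP//B3LYP-D3(BJ)/def2-SVP in the gas phase.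

The treatment of low modes after Grimme gives each vibration an entropy between that of a harmonic oscillator and that of a free rotor, closer to the rotor the softer the vibration, and it leaves zero-point energy and enthalpy harmonic. With that treatment the calculation arrives at a barrier of 37.7 kcal/mol in free energy (low modes after Grimme, 1 atm) above the reactant at its lowest located minimum at ωB97M-V/def2-TZVP//B3LYP-D3(BJ)/def2-SVP in the gas phase. The standard state is the last thing to change. For the harmonic treatment the step then has a barrier of 37.6 kcal/mol in free energy (harmonic, 1 M) above the reactant at its lowest located minimum at ωB97M-V/def2-TZVP//B3LYP-D3(BJ)/def2-SVP in the gas phase. With the low modes after Grimme it has a barrier of 37.7 kcal/mol in free energy (low modes after Grimme, 1 M) above the reactant at its lowest located minimum at ωB97M-V/def2-TZVP//B3LYP-D3(BJ)/def2-SVP in the gas phase.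

Where does the count start? All the figures so far start at the reactant's lowest minimum. The path itself begins at a minimum of its own, and from there the step has a barrier of 39.3 kcal/mol in electronic energy above the minimum at the reactant end of the path at ωB97M-V/def2-TZVP//B3LYP-D3(BJ)/def2-SVP in the gas phase.

Where does the step lead? The step has a reaction energy in electronic energy between the minima at the two ends of the path at ωB97M-V/def2-TZVP//B3LYP-D3(BJ)/def2-SVP in the gas phase that comes to -0.6 kcal/mol. It also has a reaction energy in electronic energy between the minima at the two ends of the path at B3LYP-D3(BJ)/def2-SVP in the gas phase that comes to -6.1 kcal/mol.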